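The groups on the reacting atoms can be read off the drawn reaction, `C=C/C=C/[c:7]1o[cH:5][cH:6][cH:9]1.CNC(=O)[CH:2]=[CH2:8]>>C=C/C=C/[C@@:7]12O[C@@H:5]([CH:6]=[CH:9]1)[CH2:8][C@H:2]2C(=O)NC`. In the furan ring, C7 carries the butadienyl chain, and C5, on the other side of the ring oxygen, carries a hydrogen and no other group. Next to them stand C9 and C6, the two remaining ring carbons, each with its hydrogen. In the second molecule, C2 bears the methylcarbamoyl group and C8 is a methylene end. Two bonds form, C7-C2 and C5-C8, and the ring oxygen ends up as a bridge between C7 and C5. C7-C9, C6-C5 and C2-C8 each drop to a single bond, and C9-C6 rises to a double bond. As drawn, from left to right, this step is a Diels-Alder reaction.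

The saddle point and the minima on both sides were optimised at B3LYP-D3(BJ)/def2-SVP in the gas phase. At the saddle point the reacting atoms form a ring of six atoms; the arrangement is endo, with the methylcarbamoyl group as reference, and the carbonyl group on C2 is s-cis. Every other level named below is a single point on those geometries. How high is the barrier of this step, what is its reaction energy, and how far does the barrier differ from one level to another?

The setting, unless another is named: electronic energy, B3LYP-D3(BJ)/def2-SVP, the gas phase, with a barrier measured from the separated molecules. The calculation gives a 12.8 kcal/mol barrier in electronic energy above the separated molecules at B3LYP-D3(BJ)/def2-SVP in the gas phase. The step as a whole comes with a -4.6 kcal/mol reaction energy in electronic energy between the separate, relaxed molecules of the two sides at B3LYP-D3(BJ)/def2-SVP in the gas phase.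

The remaining levels are taken one functional after another, one basis set after another. Single points with a second functional, on the same basis set, open the series. The step then has a 9.6 kcal/mol barrier in electronic energy above the separated molecules at PBE0-D3(BJ)/def2-SVP//B3LYP-D3(BJ)/def2-SVP in the gas phase. With it comes a -13.6 kcal/mol reaction energy in electronic energy between the separate, relaxed molecules of the two sides at PBE0-D3(BJ)/def2-SVP//B3LYP-D3(BJ)/def2-SVP in the gas phase. Going from B3LYP-D3(BJ)/def2-SVP to PBE0-D3(BJ)/def2-SVP//B3LYP-D3(BJ)/def2-SVP, in electronic energy in the gas phase, lowers the barrier, counted from the separated molecules, by 3.2 kcal/mol.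

The next single points keep that functional and change the basis set. The step now has a 12.7 kcal/mol barrier in electronic energy above the separated molecules at PBE0-D3(BJ)/def2-TZVP//B3LYP-D3(BJ)/def2-SVP in the gas phase. The companion number is a -10.1 kcal/mol reaction energy in electronic energy between the separate, relaxed molecules of the two sides at PBE0-D3(BJ)/def2-TZVP//B3LYP-D3(BJ)/def2-SVP in the gas phase. Going from B3LYP-D3(BJ)/def2-SVP to PBE0-D3(BJ)/def2-TZVP//B3LYP-D3(BJ)/def2-SVP, in electronic energy in the gas phase, moves the barrier, counted from the separated molecules, by 0.1 kcal/mol: the two values count as about the same.

The series closes with a further functional and a further basis set. Here the step has a 15.8 kcal/mol barrier in electronic energy above the separated molecules at M06-2X/6-311+G(d,p)//B3LYP-D3(BJ)/def2-SVP in the gas phase. Beside it stands a -9.2 kcal/mol reaction energy in electronic energy between the separate, relaxed molecules of the two sides at M06-2X/6-311+G(d,p)//B3LYP-D3(BJ)/def2-SVP in the gas phase. Going from B3LYP-D3(BJ)/def2-SVP to M06-2X/6-311+G(d,p)//B3LYP-D3(BJ)/def2-SVP, in electronic energy in the gas phase, raises the barrier, counted from the separated molecules, by 3.0 kcal/mol.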